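I need one new bond and two broken ones, and I read them off `c1ccc([C:8]2([C:1](=[O:2])[N-:3][Br:6])CC2)cc1>>c1ccc([C:8]2([N:3]=[C:1]=[O:2])CC2)cc1.[Br-:6]`. C8-N3 forms. C8-C1 breaks. N3-Br6 breaks. C1-N3 rises to a double bond. The bromine leaves as bromide. On the left, N3 carries the negative charge and the bromine. The reactant also holds a three-membered ring, and the phenyl group is attached to that ring. On the right, C1 stands between N3 and O2.

The step drawn here, read from left to right, is a Hofmann rearrangement of an N-haloamide anion to an isocyanate and a halide ion.

Now I set out what is open. How high is the saddle point above the reactant? Which number do I mean when I say the barrier? With one saddle point and several kinds of energy, where does each kind place it? I take the kinds one at a time, and I commit to each before I move on.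

I fix my terms before any number. The level is ωB97M-V/def2-TZVP//B3LYP-D3(BJ)/ma-def2-SVP (with p functions on hydrogen) in a conductor-like polarizable continuum model of water, the energies are given in electronic energy and a barrier is counted from the reactant at its lowest located minimum, unless something else is named; the geometries were optimised in that medium too.

I begin with the bare climb. The calculation gives a 17.9 kcal/mol barrier in electronic energy above the reactant at its lowest located minimum at ωB97M-V/def2-TZVP//B3LYP-D3(BJ)/ma-def2-SVP (with p functions on hydrogen) in a conductor-like polarizable continuum model of water.

What does zero-point energy do to that climb? My barrier becomes a 16.3 kcal/mol barrier in electronic energy with zero-point energy above the reactant at its lowest located minimum at ωB97M-V/def2-TZVP//B3LYP-D3(BJ)/ma-def2-SVP (with p functions on hydrogen) in a conductor-like polarizable continuum model of water. Written as a shift, going from electronic energy to electronic energy with zero-point energy at B3LYP-D3(BJ)/ma-def2-SVP (with p functions on hydrogen) in a conductor-like polarizable continuum model of water lowers the barrier, counted from the reactant at its lowest located minimum, by 1.6 kcal/mol.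

Enthalpy is my next stop. Here I read a 16.5 kcal/mol barrier in enthalpy above the reactant at its lowest located minimum at ωB97M-V/def2-TZVP//B3LYP-D3(BJ)/ma-def2-SVP (with p functions on hydrogen) in a conductor-like polarizable continuum model of water. As a shift, going from electronic energy to enthalpy at B3LYP-D3(BJ)/ma-def2-SVP (with p functions on hydrogen) in a conductor-like polarizable continuum model of water lowers the barrier, counted from the reactant at its lowest located minimum, by 1.4 kcal/mol.

The free energy of activation is the Gibbs energy gap between the saddle point and the reactant at a stated temperature and standard state. I write down a 16.2 kcal/mol barrier in free energy (harmonic, 1 atm) above the reactant at its lowest located minimum at ωB97M-V/def2-TZVP//B3LYP-D3(BJ)/ma-def2-SVP (with p functions on hydrogen) in a conductor-like polarizable continuum model of water. Counted as a shift, going from electronic energy to free energy (harmonic, 1 atm) at B3LYP-D3(BJ)/ma-def2-SVP (with p functions on hydrogen) in a conductor-like polarizable continuum model of water lowers the barrier, counted from the reactant at its lowest located minimum, by 1.7 kcal/mol.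

What happens when I change the treatment of the low modes? I note a 16.0 kcal/mol barrier in free energy (low modes after Grimme, 1 atm) above the reactant at its lowest located minimum at ωB97M-V/def2-TZVP//B3LYP-D3(BJ)/ma-def2-SVP (with p functions on hydrogen) in a conductor-like polarizable continuum model of water. For this kind, going from electronic energy to free energy (low modes after Grimme, 1 atm) at B3LYP-D3(BJ)/ma-def2-SVP (with p functions on hydrogen) in a conductor-like polarizable continuum model of water lowers the barrier, counted from the reactant at its lowest located minimum, by 1.9 kcal/mol.

What does the choice of standard state do here? I take the harmonic treatment again and record a 16.2 kcal/mol barrier in free energy (harmonic, 1 M) above the reactant at its lowest located minimum at ωB97M-V/def2-TZVP//B3LYP-D3(BJ)/ma-def2-SVP (with p functions on hydrogen) in a conductor-like polarizable continuum model of water. With the Grimme treatment, I record a 16.0 kcal/mol barrier in free energy (low modes after Grimme, 1 M) above the reactant at its lowest located minimum at ωB97M-V/def2-TZVP//B3LYP-D3(BJ)/ma-def2-SVP (with p functions on hydrogen) in a conductor-like polarizable continuum model of water.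

That leaves the other end of the path, with the isocyanate and bromide. Where does the step lead?

The step has a reaction energy of -38.9 kcal/mol in electronic energy between the minima at the two ends of the path at ωB97M-V/def2-TZVP//B3LYP-D3(BJ)/ma-def2-SVP (with p functions on hydrogen) in a conductor-like polarizable continuum model of water.

It also has a reaction energy of -42.2 kcal/mol in electronic energy between the minima at the two ends of the path at B3LYP-D3(BJ)/ma-def2-SVP (with p functions on hydrogen) in a conductor-like polarizable continuum model of water.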